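`Cl[C:6]([CH:4]=[CH2:8])=[CH2:1].CC/[CH:7]=[N:5]/C`

When the group on C6 of the diene is changed in this ring-forming reaction with an imine, how high is the barrier for each member, and which other quantity goes along with that barrier?

The position that varies is C6, and four groups are tried there: chloro in `C=CC(=C)Cl`, methoxy in `C=CC(=C)OC`, methyl in `C=CC(=C)C` and fluoro in `C=CC(=C)F`. The partner of every diene is the imine `CC/C=N/C`. For the chloro member the labelled reaction is `Cl[C:6]([CH:4]=[CH2:8])=[CH2:1].CC/[CH:7]=[N:5]/C>>CC[C@H:7]1[CH2:8][CH:4]=[C:6](Cl)[CH2:1][N:5]1C`, and the other three members carry the same labels on their reacting atoms.

What all four share can be read from that drawing. Two bonds form: C8-C7 joins the methylene end attached to C4 to the imine carbon, and C1-N5 joins the methylene end attached to C6 to the imine nitrogen. No atom is lost. C4-C6 rises to a double bond, C8-C4 drops to a single bond, C6-C1 drops to a single bond, and C7-N5 drops to a single bond. The product of the chloro member is `CC[C@H:7]1[CH2:8][CH:4]=[C:6](Cl)[CH2:1][N:5]1C`, and its ring runs through C1, C6, C4, C8, C7 and N5. The ethyl group stays on C7 and the methyl group stays on N5. In every member the reacting atoms form a ring of six atoms at the transition state.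

Now to what differs. The varied group sits on C6, an inner carbon of the diene, and C6 takes up neither of the new bonds itself. C6 stands one bond from C1 and two bonds from C8, so the group is closer in the drawing to the end that meets the nitrogen than to the end that meets the carbon. In the product the group is still on C6, which is now a ring carbon of the C4-C6 double bond.

As drawn, the members fall into two pairs. In the chloro and fluoro members a single halogen atom stands on C6, with nothing beyond it. In the methoxy and methyl members a group of several atoms stands there, bound through oxygen in the methoxy member and through carbon in the methyl member. The ring size at the transition state and the atoms that take up the new bonds do not separate the members, so the drawing divides them by the group alone.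

Three things are open. How high is each barrier? Have the two new bonds come equally far at each transition state? Which quantity varies from member to member along with the barrier?

The barriers come next, and for all energies below the level is ωB97M-V/def2-TZVP//B3LYP-D3(BJ)/def2-SVP in the gas phase, the energies are given in electronic energy and a barrier is counted from the separated molecules, unless something else is named. Each member's transition state is the endo one; the exo paths are not compared here. The four members line up in rising order of the barrier in electronic energy above the separated molecules at ωB97M-V/def2-TZVP//B3LYP-D3(BJ)/def2-SVP in the gas phase: the chloro member, 27.4 kcal/mol; the methyl member, 29.2 kcal/mol; the fluoro member, 30.4 kcal/mol; the methoxy member, 32.6 kcal/mol. Across them the calculation finds a range of 5.2 kcal/mol between the lowest and the highest value of the barrier in electronic energy above the separated molecules at ωB97M-V/def2-TZVP//B3LYP-D3(BJ)/def2-SVP in the gas phase in the series. Beside it stands a range of 4.7 kcal/mol between the lowest and the highest value of the barrier in electronic energy above the separated molecules at B3LYP-D3(BJ)/def2-SVP in the gas phase in the series.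

Is the reaction energy the quantity that varies with the barrier? Here the members stand in rising order of the reaction energy in electronic energy between the separate, relaxed molecules of the two sides at ωB97M-V/def2-TZVP//B3LYP-D3(BJ)/def2-SVP in the gas phase: the chloro member, -33.7 kcal/mol; the methyl member, -32.3 kcal/mol, and the methoxy member, -32.0 kcal/mol, and the fluoro member, -31.7 kcal/mol, about the same.

The transition states are the next place to look, and progress along a bond now comes into view: the bond orders are of Wiberg's kind, in the IAO basis, at B3LYP-D3(BJ)/def2-SVP. How far have the two new bonds come in each member? C8-C7 has covered 37% of the way to its product bond order at the transition state of the chloro member, and C1-N5 has covered 44% of the way to its product bond order. In the same structure, the transition state of the chloro member is central. C8-C7 and C1-N5 are about equally far along at the transition state of the methoxy member, and the transition state of the methoxy member is central. C1-N5 and C8-C7 are about equally far along at the transition state of the fluoro member, and the transition state of the fluoro member is central. At the transition state of the methyl member, C1-N5 and C8-C7 are about equally far along, and the transition state of the methyl member is early.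

What remains are the lengths of the two new bonds, taken one at a time. For C1-N5 the optimised structures stand in rising order of the length of C1-N5 at the transition state: the chloro member, 2.03 Å; the fluoro member, 2.08 Å, and the methyl member, 2.09 Å, and the methoxy member, 2.10 Å, about the same. The other new bond comes next. The optimised structures have C8-C7 measuring 2.23 Å at the transition state of the chloro member and C8-C7 measuring 2.11 Å at the transition state of the methoxy member. The calculation also has C8-C7 measuring 2.20 Å at the transition state of the methyl member and C8-C7 measuring 2.17 Å at the transition state of the fluoro member.

And the C8-C7 distance at the transition state: does it go along with the barrier?

Among the four members, in every pair that differs in both, the lower barrier in electronic energy above the separated molecules at ωB97M-V/def2-TZVP//B3LYP-D3(BJ)/def2-SVP in the gas phase goes with the longer C8-C7 distance at the transition state; in two further pairs the barrier differs though that distance does not.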